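We put on the board what the forecaster saw: `c1c(C(=O)O)ccc(CN2[C@H]([CH:5][NH2:2])CC(O)=N2)c1.N#C[CH:1]=[CH2:3]>>C1(O)C[C@H](N(N=1)Cc1ccc(cc1)C(=O)O)[C@H:5]([NH2:2])[CH2:3][CH:1]C#N`. As drawn, the step is an attack of a carbon radical on an alkene that carries an acceptor group.

The forecaster thought that the lone pair on N2 would donate into the singly occupied orbital at C5 and make that radical strongly nucleophilic. It reasoned that the acrylonitrile would offer a low-lying acceptor orbital, so the polar match should be very good. It expected charge to flow from the aminoalkyl fragment into the alkene at the transition state. The forecaster argued that a sigma bond replacing a pi bond would make the step clearly exothermic, and that the cyano group should delocalise the unpaired electron at C1. The forecaster concluded that the driving force should stay large despite some lost stabilisation at the amino radical. All of this should give an early transition state with a long forming bond. The forecaster judged that the ring neighbour at C5 would favour a slightly longer contact.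

Then the energy. The forecaster expected the electronic barrier to be small. It reasoned that soft modes between the two partners would stiffen at the saddle point and cost entropy, which should make the free energy barrier the larger one. The forecaster thought that contacts of the acrylonitrile with the polar groups or the aromatic ring might have to be partly given up.

Now we turn to the calculation, and we fix our terms on the board: counting starts at the two partners' complex, in gas-phase free energy (1 atm, 298 K, low modes treated after Grimme). The source of the energies and coordinates is a neural network potential, OrbMol v2.

How high is this step? The calculation arrives at a barrier that comes to 7.4 kcal/mol. The blind forecast of 7.0 kcal/mol for the barrier lies 0.4 kcal/mol under the calculated value. Next on the board comes a -16.0 kcal/mol reaction energy between the two end minima. A single conformer and arrangement of the partners was followed, and a lower one may exist.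

Now the geometry. In the reaction as drawn, C3-C1 turns into a single bond. The two alkene carbons appear with C3-C1 of length 1.33 Å in the path's first minimum, then C3-C1 at 1.35 Å in the transition state and C3-C1 at 1.49 Å at the product end of the path. The bond to nitrogen shows N2-C5 of length 1.38 Å at the path's start, then N2-C5 at 1.38 Å in the transition state and N2-C5 at 1.45 Å at the end of the path.

That leaves the new bond, the one that joins the two partners. In the optimised structure of the product we find C5-C3 of length 1.55 Å at the end of the path. Beside it we write C5-C3 at 2.39 Å in the transition state. The forecast of 2.34 Å for C5-C3 is 0.05 Å shorter than the calculated value. The potential was fitted to ωB97M-V/def2-TZVPD.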